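`CC(C)[C:8]([C:6]1=[C:9]([CH3:5])CCC1)=[O:2]>>CC(C)/[C:8](=[C:6]1\CCC[C:9]1=[CH2:5])[OH:2]`

`Fc1cccc([C:8]([C:6]2=[C:9]([CH3:5])CCC2)=[O:2])c1>>Fc1cccc(/[C:8](=[C:6]2\CCC[C:9]2=[CH2:5])[OH:2])c1`

One class holds both reactions shown: taken from left to right as drawn, either one is a [1,5] sigmatropic shift of hydrogen from a methyl group, cis to the carbonyl group, to the oxygen of an enone or enal, giving a dienol.

The isopropyl member and the 3-fluorophenyl member share one labelled chain of atoms, O2, C8, C6, C9, C5 and H5, in that sequence, and in each reaction one molecule stands on the left-hand side and one on the right-hand side. Each of these molecules contains a five-membered carbon ring. On the left-hand side stands an enone: C8 is the carbonyl carbon, double-bonded to O2 and single-bonded to the ring atom C6; a ring double bond joins C6 to the ring atom C9; and C9 bears the methyl carbon C5, which holds H5. On the right-hand side stands a dienol: O2 is a hydroxyl oxygen on C8, C8 is double-bonded to C6 outside the ring, and C5 is a methylene end on C9. In both reactions the H5-O2 bond forms and the H5-C5 bond breaks. C5-C9 rises to a double bond, and C6-C8 rises to a double bond. C9-C6 drops to a single bond, and C8-O2 drops to a single bond. The one group that is changed stands on C8, on both sides of each reaction: an isopropyl group in the isopropyl member, a 3-fluorophenyl group in the 3-fluorophenyl member. It therefore sits directly on an atom whose bonds change. The fluorine of the 3-fluorophenyl group lies further off, at the meta position of its ring.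

Only the level changes; the reaction energies stay electronic and in the gas phase; lower means more negative or less positive, and a lower member is named only where the two differ by more than 1.0 kcal/mol; reactants and products keep the structures optimised at B3LYP-D3(BJ)/def2-SVP, at whichever level their energy is computed; either member's reaction energy is a difference between the reactant and the product, each at its lowest located minimum: right-hand side less left-hand side.

At B3LYP/def2-SVP, 13.6 kcal/mol is computed as the reaction energy of the isopropyl member, 12.0 kcal/mol as that of the 3-fluorophenyl member: the 3-fluorophenyl member is lower in reaction energy by 1.6 kcal/mol.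

At B3LYP-D3(BJ)/def2-SVP the isopropyl member shows a reaction energy of 13.4 kcal/mol, the 3-fluorophenyl member one of 12.1 kcal/mol: a difference of 1.3 kcal/mol, and the 3-fluorophenyl member lies lower.

The difference, the 3-fluorophenyl member's reaction energy less the isopropyl member's, is itself a reaction energy: that of a formal exchange, the 3-fluorophenyl member's reaction run forwards and the isopropyl member's run backwards.

The step from B3LYP/def2-SVP to B3LYP-D3(BJ)/def2-SVP changes the reaction energy of the isopropyl member by -0.2 kcal/mol and that of the 3-fluorophenyl member by +0.1 kcal/mol; with its sign, the difference is -1.6 kcal/mol before and -1.3 kcal/mol after the change, 0.3 kcal/mol apart.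

For this class the count runs over 148 pairs, which draw on 120 reactions: signs aside, the median is 0.3 kcal/mol for a reaction energy's shift and 0.3 kcal/mol for a difference's change, and 0.9 kcal/mol bounds the change in eight pairs out of ten; for the 95 pairs that can be ranked at B3LYP/def2-SVP, the ranking at B3LYP-D3(BJ)/def2-SVP is the same in 77, reversed in none and too close to call in 18; this pair was itself counted for the class.

For a pair of the class that was not counted, estimate the difference at B3LYP-D3(BJ)/def2-SVP by the one at B3LYP/def2-SVP; eight times out of ten the two lie within 0.9 kcal/mol; the lower member stays the lower in 77 of 95 pairs that can be ranked; for a single reaction energy the median shift, 0.3 kcal/mol, is not above the 0.3 kcal/mol by which a difference changes; the counts compare one setting with the other and give no verdict on either level.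

Carried over unchanged, this pair's difference would be off by 0.3 kcal/mol, within the 0.9 kcal/mol allowed; the 3-fluorophenyl member stays the lower member, at B3LYP/def2-SVP and at B3LYP-D3(BJ)/def2-SVP.

How often such an estimate holds was counted on some computed cases of the class; for further cases it may hold less often.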